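On seeing `c1(O)ccc(/[CH:6]=[CH:3]/C(=O)NC2CCCC2)cc1O.[CH:8]1C[CH:1]=[CH:5][CH:4]=1.C(F)(c1cc(C(F)(F)F)cc(c1)NC(=S)NC1CCCCC1)(F)F>>c1(cc(O)c(O)cc1)[C@H:6]1[C@H:1]2C[C@H:8]([CH:4]=[CH:5]2)[C@@H:3]1C(NC1CCCC1)=O.C1CCCCC1NC(=S)Nc1cc(cc(C(F)(F)F)c1)C(F)(F)F` the forecaster pictured the aryl cyclohexyl thiourea binding the amide carbonyl oxygen through its two nitrogen-hydrogen groups. In kind, the step is a Diels-Alder reaction of an unsaturated carbonyl compound with a thiourea beside it. The forecaster was shown the structures, the changing bonds, the method and what was asked, and no number.

What has to be known first? The height of the barrier. The forecaster judged the amide a weak activating group. The conjugation of the aryl group with the alkene should be lost at the saddle point. The catechol ring should reduce the electrophilicity of C6 and should add hindrance at that carbon. The forecaster concluded that this substrate should be substantially less reactive than a simple acrylamide. The thiourea was thought to recover only part of that loss. The barrier should also include the loss of part of the attraction that binds the partners in the gas phase.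

Which new bond should be the shorter at the transition state? The forecaster reasoned that the carbonyl should polarise the alkene and make C6 the electrophilic end. The diene should therefore attack there first, and C6-C1 should be shorter than C3-C8. Substitution at C6 should oppose this, and the aryl group should stabilise developing character there, so the difference should stay moderate. The forecaster concluded with one figure for the barrier and one for each new distance.

What does the calculation say to all this? Coordinates and energies come from the neural network potential OrbMol v2. The potential was fitted to ωB97M-V/def2-TZVPD. Energies and geometries both carry a correction from a small network taught on like steps at the potential's target DFT level. Numbers mean gas-phase electronic energy, counted from the minimum at the start of the path; at the reactant end the molecules form one complex.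

How high is the climb? The step carries a 22.2 kcal/mol barrier. The blind guess of 20.0 kcal/mol for the barrier lies 2.2 kcal/mol under the calculated value. And the balance of the whole step? It comes with an energy change of -19.9 kcal/mol between the path's two minima, the products staying together as one complex. The start is one located arrangement of the partners, in one conformer, which need not be the lowest.

Which bonds have to change? Reading the drawn product, C6-C1 and C3-C8 form, C3-C6, C1-C5 and C4-C8 drop to single bonds, and C5-C4 becomes double. The product side has C6-C1 measuring 1.57 Å at the product end of the path and C3-C8 measuring 1.56 Å at the path's product end.

How much bonding stands at the saddle point? GFN2-xTB yielded the Wiberg bond orders. The two new contacts show a bond order of 0.36 for C6-C1 in the transition state and a bond order of 0.28 for C3-C8. The three bonds drawn double in the reactants show a bond order of 1.42 for C3-C6, a bond order of 1.44 for C1-C5 and a bond order of 1.48 for C4-C8. Drawn single in the reactants, C5-C4 has a bond order of 1.40 for C5-C4.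

That leaves the distances themselves. The saddle point places C6-C1 measuring 2.12 Å in the transition structure. The forecast of 2.14 Å for C6-C1 is 0.02 Å longer than the calculated value. The other new contact has C3-C8 measuring 2.28 Å at the saddle point. The guess of 2.30 Å for C3-C8 is 0.02 Å longer than the calculated value. The drawing leaves out a hydrogen bond from a hydrogen on nitrogen of the aryl cyclohexyl thiourea to a carbonyl oxygen, present at all three points. The carbonyl group on the alkene lies under the diene (endo), and the other approach is not told here.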